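Which bonds have to be made and which broken in `C=C[C:1]#[N+:9][O-:3].CC(C)(Br)[CH:4]=[O:5]>>C=C[C:1]1=[N:9][O:3][C@H:4](C(C)(C)Br)[O:5]1`? You have to make C1-O5 and O3-C4, and the drawing breaks none of its bonds outright. The step drawn here, read from left to right, is a 1,3-dipolar cycloaddition of a nitrile oxide to a carbonyl group. What do you have on the left? One molecule is the nitrile oxide: C1 is triple-bonded to N9 and carries a vinyl group, N9 bears the formal positive charge, and O3 bears the formal negative charge. The other molecule is an aldehyde: O5 is the carbonyl oxygen, and C4, the carbonyl carbon, carries one hydrogen and a carbon with a bromine and two methyl groups. And on the right? C1, N9, O3, C4 and O5 make up a five-membered ring, and you find no formal charge on N9 or O3. C1-N9 is a double bond in the product. O5-C4 drops to a single bond. What does C4 look like now? It is a stereocentre, drawn with one configuration, and it bears both ring oxygens. Every barrier is taken from the separated molecules; the level is B3LYP-D3(BJ)/def2-SVP throughout, and the kind of energy is electronic; no structure was relaxed in a solvent model: each such model acts on the gas-phase geometries as they are. In the gas phase this step's barrier is 6.3 kcal/mol; in a conductor-like polarizable continuum model of acetonitrile it is 9.4 kcal/mol: the change of medium shifts the barrier by +3.1 kcal/mol. In the class as counted, 72 steps, a median shift of +2.8 kcal/mol is found, and a span of +2.3 kcal/mol to +3.5 kcal/mol for eight of ten; this step, itself counted, lies within that span. When a further step of the class is taken up, add 2.8 kcal/mol to the value in the gas phase, and the result estimates that step's barrier in the conductor-like model of acetonitrile; the margin on that is 0.7 kcal/mol, the span's greatest distance from the median; the margin takes up the spread of the shift: how near a continuum model comes to a real solvent is another matter. Taking this step as the case, 6.3 kcal/mol plus 2.8 kcal/mol is 9.1 kcal/mol; the calculation in the conductor-like model of acetonitrile gives 9.4 kcal/mol; the two lie 0.3 kcal/mol apart, inside the margin; without the 2.8 kcal/mol of the rule the gap is 3.1 kcal/mol.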